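Step to work through: `COC(OC)[C:2]#[CH:9].C[BH:7]C>>COC(OC)[C:2](=[CH2:9])[B:7](C)C`. Reading the drawing, C2 is the inner alkyne carbon and carries the carbon with the two methoxy groups. C9 is the terminal alkyne carbon and keeps its own hydrogen. B7 carries two methyl groups and H7. The methoxy groups sit one carbon away from C2, and no bond to them changes in the drawing. The step drawn here, read from left to right, is a hydroboration of an alkyne by a free monomeric borane, boron and hydrogen adding to one side over four centres. Partner A is `[CH:9]#[C:2]C(OC)OC`, which bears C2 and C9, and partner B is `C[BH:7]C`, which bears H7 and B7.

What has to change: two bonds form, C2-B7 and C9-H7, and one breaks, B7-H7. As drawn, C2-C9 goes from triple to double. Open questions for the saddle point: how long are these three bonds there, and what does each new contact look like next to its finished form?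

The optimised saddle point shows lengths of 1.84 Å for C2-B7 and 1.93 Å for C9-H7 and 1.24 Å for B7-H7 at the transition state. The ends of the path give the scale: B7-H7 measuring 1.22 Å at the reactant end of the path, C2-B7 measuring 1.57 Å at the product end of the path and C9-H7 measuring 1.09 Å.

Lengths alone leave the electronic picture open. By bond order is meant the Wiberg bond order in the IAO basis, by charge the IAO charge, at B3LYP-D3(BJ)/def2-SVP. How far has each bond come at the saddle point? C2-B7 has made 45% of its change in bond order at the transition state; C9-H7 has made 10% of its change in bond order; B7-H7 has made 17% of its change in bond order. Of the two new bonds, which one comes further? The bond order of C2-B7 at the transition state, 0.47, is larger than that of C9-H7, 0.09, and along the path C2-B7 changes before C9-H7. Where does the saddle point lie between reactant and product? The transition state is early, and the three forming and breaking bonds have made 24% of their change in bond order on average at the transition state. Is there an intermediate anywhere on the way? The path runs in two stages through a single transition state, with no minimum between them.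

What is moving at the saddle point? The optimised structure has a single imaginary frequency of 208i cm-1, and C9-H7 makes up 68% of the stretching of the three forming and breaking bonds in the imaginary mode.

Next question: which partner gives electrons? Start with boron and the terminal carbon. The charges put 0.21 e on B7 at the reactant end of the path and 0.03 e on B7 at the transition state. On the carbon side the pair is -0.19 e on C9 at the reactant end of the path and -0.06 e on C9 at the transition state.

Now the energies. Here the level is ωB97M-V/def2-TZVP//B3LYP-D3(BJ)/def2-SVP in the gas phase, energies are told in electronic energy with zero-point energy and a barrier is measured from the separated molecules, save where something else is named. Which pairing of frontier orbitals has the narrower gap? The gap from the HOMO of partner B to the LUMO of partner A at B3LYP-D3(BJ)/def2-SVP, 9.0 eV, is larger than the gap from the HOMO of partner A to the LUMO of partner B at B3LYP-D3(BJ)/def2-SVP, 6.7 eV. What does it cost to bend each partner into its saddle-point shape? The electronic distortion energy of partner A at B3LYP-D3(BJ)/def2-SVP in the gas phase, 5.4 kcal/mol, is smaller than that of partner B, 17.1 kcal/mol. Set against those costs comes an electronic interaction energy of -22.3 kcal/mol between the two distorted partners at the transition state at B3LYP-D3(BJ)/def2-SVP in the gas phase.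

How high is the barrier, then? The calculation gives a 3.9 kcal/mol barrier above the separated molecules, in electronic energy with zero-point energy at ωB97M-V/def2-TZVP//B3LYP-D3(BJ)/def2-SVP in the gas phase. And where does the step end? It ends with a -49.3 kcal/mol reaction energy between the separate, relaxed molecules of the two sides, in electronic energy with zero-point energy at ωB97M-V/def2-TZVP//B3LYP-D3(BJ)/def2-SVP in the gas phase.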